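`[Rh+2:5]<-1<-2<-3<-4([O:1]C(C(C)(C)C)=[O:3])(<-[cH]5[cH]4[cH]1[cH]3[cH-]52)<-[n:2]1c(cc([nH]c1-c1cc(cc[cH:4]1)NC(c1ccc(N(C)C)cc1)=O)=O)C`

Much survives this step untouched: N2 stays on Rh5, the methyl group stays beside N2 on its ring, and the amide arm with its dimethylamino-capped benzene ring stays across the aryl ring from C4. Here is the step on our board: `[Rh+2:5]<-1<-2<-3<-4([O:1]C(C(C)(C)C)=[O:3])(<-[cH]5[cH]4[cH]1[cH]3[cH-]52)<-[n:2]1c(cc([nH]c1-c1cc(cc[cH:4]1)NC(c1ccc(N(C)C)cc1)=O)=O)C>>[Rh+2:5]<-1<-2<-3<-4<-5(<-[cH-]6[cH]2[cH]5[cH]3[cH]64)(<-[O:1]=C([OH:3])C(C)(C)C)[c:4]2c(cc(NC(=O)c3ccc(N(C)C)cc3)cc2)-c2[nH]c(=O)cc([n:2]21)C`. The step is a carbon-hydrogen cleavage at rhodium in which a bound carboxylate takes the hydrogen. In the drawing Rh5-C4 and H4-O3 form while C4-H4 breaks. The origin of energies and coordinates is the neural network potential OrbMol v2. At the start Rh5 bears cyclopentadienyl and pivalate. N2 joins that pair on the metal, with O1 as the carboxylate oxygen in the grip of Rh5, and O3 shares its carbon with O1, a carbon that also carries the tert-butyl group. The drawing leaves it out, but at the start C4 is in contact with Rh5. The whole holds one positive charge, and no counterion was included. The start is the form with one arm of the carboxylate free, and the cost of reaching it from the chelate is not counted. This is one step of the cycle, from a complex taken as already formed.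

A blind forecaster saw the structures, the kind of step and a remark on the starting form, and no number. It judged the complex already well prepared, with N2 on the metal, O1 held, O3 free and C4 touching Rh5, and it reasoned that much of the cost of turning the aryl ring and opening a site had been paid, leaving a modest climb from this minimum. The positive charge, it thought, made the rhodium strongly electrophilic and the C4-H4 bond more acidic, while the electron-rich pivalate, pushed by its alkyl group, offered O3 as a good internal base. The plain cyclopentadienyl ring, without donor methyl groups, seemed to leave the metal poorer in electrons and to favour a concerted transfer of the proton through a ring. The amide, far from the metal, was expected to matter little, though its dimethylamino donor might help carry the cation. The forecaster pictured a fairly central saddle point, with the metal-carbon bond mostly formed and the proton roughly midway to O3. It then weighed the strong metal-aryl bond and the new metallacycle against the loss of a carboxylate hold in a cation, replaced by a weaker hold on a neutral acid, and settled on a step only mildly downhill.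

Now we put that forecast against the calculation. OrbMol v2 imitates ωB97M-V/def2-TZVPD, and a small network taught at this level on like steps corrected its electronic energies. Electronic energies hold no zero-point energy, while a hydrogen moves in this step. How tall is the climb from our starting minimum? Barriers start from the starting minimum, in gas-phase electronic energy. We find a barrier of 4.3 kcal/mol. One initial conformer lies behind the barrier. The forecast of 10.0 kcal/mol for the barrier turned out 5.7 kcal/mol too high. And where does the step land? The second minimum sits 13.9 kcal/mol below the first, which leaves a barrier of 18.2 kcal/mol for the way back. For the end minus the start the forecast was -3.0 kcal/mol, 10.9 kcal/mol too high.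

How far along is the metal-carbon bond while the hydrogen travels? Rh5-C4 comes to 2.18 Å at the saddle, against 2.48 Å before the step and 2.03 Å after the step. The guess of 2.19 Å for Rh5-C4 in the transition structure ended up 0.01 Å too long. C4-H4 is 1.09 Å before the step and 1.27 Å at the saddle point. On C4-H4 at the saddle point the forecaster said 1.33 Å, which is 0.06 Å too long. What does O3 do with H4? H4-O3 is 1.39 Å at the saddle and 0.98 Å after the step. At the saddle point the angle C4-H4-O3 comes to 168°. And how does the carboxylate sit on the metal through all this? Rh5-O1 moves from 2.03 Å through 2.07 Å at the saddle point to 2.14 Å. At the saddle point the angle O1-Rh5-C4 comes to 99°. At the transition state the angle N2-Rh5-C4 is 78°, after the step 79°.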